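Let us put the reaction on the board as drawn, in its 3-furyl form: `C[CH2:6][OH:7].c1cc([C:1](C2CC2)=[O:8])co1>>C[CH:6]=[O:7].c1cc([C@H:1](C2CC2)[OH:8])co1`. The ketone `[O:8]=[C:1](c1ccoc1)C1CC1` has C1 as its carbonyl carbon, and C1 carries O8, a cyclopropyl group and the 3-furyl ring. Ethanol, `C[CH2:6][OH:7]`, brings H6 on C6 and H7 on O7. H6 moves to C1 while H7 moves to O8. So H6-C1 and H7-O8 form, and H6-C6 and O7-H7 break, in the same step. The second member is the ketone `[O:8]=[C:1](c1ccccc1Cl)C1CC1`, where a 2-chlorophenyl ring stands in place of the 3-furyl ring. Its chlorine sits on the ring carbon next to the one bound to C1. The ring that varies sits directly on C1, an atom that forms a new bond.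

What should that ring do? The forecaster reasoned that the chlorine would twist the ring out of the carbonyl plane. It expected C1 to be electron poor in that ketone, and it expected little conjugation to be lost as C1 turned tetrahedral. The forecaster argued that the 3-furyl ring would donate electron density into the carbonyl and would give up conjugation on the way to the transition state. The forecaster judged that the penalty from the chlorine near C1 would be small. It concluded that the 2-chlorophenyl member would have the lower barrier, and it guessed the size of the gap as well.

Unless something else is named, an energy here is an electronic energy at ωB97M-V/def2-TZVP on geometries from B3LYP-D3(BJ)/def2-SVP in the gas phase and a barrier is counted from the separated molecules. The blind forecast that the 2-chlorophenyl member would have the lower barrier holds: the barrier in electronic energy above the separated molecules at ωB97M-V/def2-TZVP//B3LYP-D3(BJ)/def2-SVP in the gas phase for the 3-furyl member, 31.7 kcal/mol, is higher than that for the 2-chlorophenyl member, 27.3 kcal/mol. On the size of the difference, the blind forecast of 2.0 kcal/mol for the gap by which the 2-chlorophenyl member would lie below the other, both barriers taken in electronic energy above the separated molecules at ωB97M-V/def2-TZVP//B3LYP-D3(BJ)/def2-SVP in the gas phase, came out 2.4 kcal/mol too small. Going from the 2-chlorophenyl ring to the 3-furyl ring on C1, the barrier in electronic energy above the separated molecules at ωB97M-V/def2-TZVP//B3LYP-D3(BJ)/def2-SVP in the gas phase of the 3-furyl member lies 4.4 kcal/mol above that of the 2-chlorophenyl member.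

We turn now to the two transition states. The ring sits on C1, the atom that receives H6. The bonds to ask about next are H6-C1 and H6-C6. By bond order is meant the Wiberg bond order in the IAO basis, at B3LYP-D3(BJ)/def2-SVP. The two members are about the same in the H6-C1 distance, the H6-C6 distance, the share of its change in bond order that H6-C1 has made and the share of its change in bond order that H6-C6 has made, all at the transition state.

Then we move to O7 and O8, the two atoms that share H7. Taking H7-O8 on its own, H7-O8 at the transition state of the 2-chlorophenyl member, 1.18 Å, is longer than that bond at the transition state of the 3-furyl member, 1.14 Å, and the share of its change in bond order that H7-O8 has made at the transition state of the 3-furyl member, 60%, is larger than that at the transition state of the 2-chlorophenyl member, 53%. For O7-H7, O7-H7 at the transition state of the 3-furyl member, 1.25 Å, is longer than that bond at the transition state of the 2-chlorophenyl member, 1.20 Å, and the share of its change in bond order that O7-H7 has made at the transition state of the 3-furyl member, 59%, is larger than that at the transition state of the 2-chlorophenyl member, 53%.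

How evenly do the bonds change inside each member? At the transition state of the 2-chlorophenyl member, H6-C1, H7-O8, H6-C6 and O7-H7 are about equally far along. Turning to the furan ring, at the transition state of the 3-furyl member, H7-O8 and O7-H7 are about equally far along, and at the transition state of the 3-furyl member, H6-C6 and H6-C1 are about equally far along. As for the place on the path, the transition state is central in both members.

Where does the step end? The reaction energy in electronic energy between the separate, relaxed molecules of the two sides at ωB97M-V/def2-TZVP//B3LYP-D3(BJ)/def2-SVP in the gas phase for the 3-furyl member, 8.0 kcal/mol, is higher than that for the 2-chlorophenyl member, 3.3 kcal/mol.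

One more pair of barriers goes on the board: the barrier in electronic energy above the separated molecules at B3LYP-D3(BJ)/def2-SVP in the gas phase for the 2-chlorophenyl member, 17.8 kcal/mol, is lower than that for the 3-furyl member, 23.2 kcal/mol.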